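`CC(=O)[CH:6]=[N+:3]=[N-:7].CS(=O)(=O)/[CH:8]=[CH:4]/C`

Two bonds have to be made: C6-C8 forms and N7-C4 forms. None is broken outright. The partners are the diazo ketone `CC(=O)[CH:6]=[N+:3]=[N-:7]` and the vinyl sulfone `CS(=O)(=O)/[CH:8]=[CH:4]/C`. C6 carries the acetyl group and N7 is the terminal nitrogen of the diazo unit. C8 carries the methylsulfonyl group and C4 carries a methyl group. As drawn, C6-N3 drops to a single bond and C8-C4 drops to a single bond, and the product is `CC(=O)[C@H:6]1[N:3]=[N:7][C@H:4](C)[C@H:8]1S(C)(=O)=O`, a five-membered ring holding the two nitrogen atoms side by side. At the saddle point the reacting atoms form a ring of five atoms, with the acetyl carbonyl group s-trans to the C6-N3 bond.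

What I want from the calculation is the height of the barrier. A barrier always belongs to some level of theory, and here the structures were optimised at a single level and then re-evaluated at several others. How far does the number differ from level to level for this saddle point? What does the dispersion term contribute? For the conventions, the level is B3LYP-D3(BJ)/def2-SVP in the gas phase and the energies are given in electronic energy, unless something else is named; a barrier is counted from the separated molecules.

The shifts come before the barriers themselves. The dispersion term is the opening case: at B3LYP-D3(BJ)/def2-SVP, in electronic energy, the D3(BJ) dispersion term lowers the barrier, counted from the separated molecules, by 10.9 kcal/mol. As for the next of the levels, going from B3LYP-D3(BJ)/def2-SVP to B3LYP/6-31G(d)//B3LYP-D3(BJ)/def2-SVP, in electronic energy in the gas phase, raises the barrier, counted from the separated molecules, by 11.7 kcal/mol. With the dispersion term kept, going from B3LYP-D3(BJ)/def2-SVP to B3LYP-D3(BJ)/def2-TZVP//B3LYP-D3(BJ)/def2-SVP, in electronic energy in the gas phase, raises the barrier, counted from the separated molecules, by 6.3 kcal/mol. Then the second family of levels: going from B3LYP-D3(BJ)/def2-SVP to PBE0-D3(BJ)/def2-SVP//B3LYP-D3(BJ)/def2-SVP, in electronic energy in the gas phase, moves the barrier, counted from the separated molecules, by 0.1 kcal/mol, which counts as about the same. Finally, going from B3LYP-D3(BJ)/def2-SVP to PBE0-D3(BJ)/def2-TZVP//B3LYP-D3(BJ)/def2-SVP, in electronic energy in the gas phase, raises the barrier, counted from the separated molecules, by 5.4 kcal/mol.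

Now the barriers as such: with the saddle point and the minima on both sides kept as optimised at B3LYP-D3(BJ)/def2-SVP, the barrier in electronic energy above the separated molecules in the gas phase comes to 11.4 kcal/mol at B3LYP-D3(BJ)/def2-SVP, 23.1 kcal/mol at B3LYP/6-31G(d), 22.3 kcal/mol at B3LYP/def2-SVP, 17.7 kcal/mol at B3LYP-D3(BJ)/def2-TZVP, 11.3 kcal/mol at PBE0-D3(BJ)/def2-SVP and 16.8 kcal/mol at PBE0-D3(BJ)/def2-TZVP.

The reaction energies get a paragraph of their own. Between the two partners and the ring product, the geometry's own level yields a -31.0 kcal/mol reaction energy in electronic energy between the separate, relaxed molecules of the two sides at B3LYP-D3(BJ)/def2-SVP in the gas phase. The single points then return a -20.3 kcal/mol reaction energy in electronic energy between the separate, relaxed molecules of the two sides at B3LYP/6-31G(d)//B3LYP-D3(BJ)/def2-SVP in the gas phase and a -20.3 kcal/mol reaction energy in electronic energy between the separate, relaxed molecules of the two sides at B3LYP/def2-SVP//B3LYP-D3(BJ)/def2-SVP in the gas phase. Next comes a -21.8 kcal/mol reaction energy in electronic energy between the separate, relaxed molecules of the two sides at B3LYP-D3(BJ)/def2-TZVP//B3LYP-D3(BJ)/def2-SVP in the gas phase. The remaining two levels deliver a -38.3 kcal/mol reaction energy in electronic energy between the separate, relaxed molecules of the two sides at PBE0-D3(BJ)/def2-SVP//B3LYP-D3(BJ)/def2-SVP in the gas phase and a -31.0 kcal/mol reaction energy in electronic energy between the separate, relaxed molecules of the two sides at PBE0-D3(BJ)/def2-TZVP//B3LYP-D3(BJ)/def2-SVP in the gas phase.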